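Which bonds change in this step, and what is each molecule on its two sides?

Start with the drawing, `CC[C:9](CC(F)(F)F)([CH2:6]C)[S@:3](C)=[O:5]>>CC/[C:9](CC(F)(F)F)=[CH:6]\C.C[S:3][OH:5]`. The left side holds one molecule, the sulfoxide `CC[C:9]([CH2:6]C)(CC(F)(F)F)[S@:3](C)=[O:5]`. Its carbon C9 bears S3, an ethyl group, a methylene that carries the trifluoromethyl group, and C6, which is the methylene of a second ethyl group. Besides C9, S3 bears a methyl group and O5. Besides C9, C6 bears a methyl group, H6 and one further hydrogen.

The step drawn here, read from left to right, is a sulfoxide syn elimination.

The right side holds two molecules. The first is the alkene `C/[CH:6]=[C:9](\CC)CC(F)(F)F`, in which C6 bears a methyl group and one hydrogen, and C9 bears the ethyl group and the methylene with the trifluoromethyl group. The second is methanesulfenic acid `C[S:3][OH:5]`, in which S3 bears a methyl group and O5. The new bond on the product side is H6-O5. The bonds that are gone are H6-C6 and C9-S3. C6-C9 is drawn single on the left and double on the right. The sulfur-oxygen bond is drawn double on the left and single on the right.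

A reaction energy is the difference between the separate, relaxed molecules of the two sides; the energies are electronic, in the gas phase; the geometries come from B3LYP-D3(BJ)/def2-SVP and stay the same at both levels.

At B3LYP-D3(BJ)/def2-SVP this step's reaction energy is 9.6 kcal/mol; at B3LYP-D3(BJ)/def2-TZVP it is 11.3 kcal/mol, a shift of +1.7 kcal/mol.

In this class, with 121 steps counted, shifts run from +2.9 kcal/mol to +6.1 kcal/mol in eight cases of ten, with a median of +4.7 kcal/mol; not among those counted, this step lies under that span.

For a further step in this class, add 4.7 kcal/mol to its reaction energy at B3LYP-D3(BJ)/def2-SVP to estimate the one at B3LYP-D3(BJ)/def2-TZVP, usually to within 1.8 kcal/mol (how far that span reaches from its median); the margin is on the shift between the two levels alone, not on how accurate either level is.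

On this step: 9.6 kcal/mol plus 4.7 kcal/mol gives 14.3 kcal/mol; at B3LYP-D3(BJ)/def2-TZVP the calculation gives 11.3 kcal/mol, a gap of 3.0 kcal/mol, outside the margin; the rule aside, only 1.7 kcal/mol separates the value at B3LYP-D3(BJ)/def2-SVP from the value at B3LYP-D3(BJ)/def2-TZVP: the estimate lies further off than that.

How often such an estimate holds was counted on some computed cases of the class; for further cases it may hold less often.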